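Let us put on the board what the forecaster could see, and what not. It could see the reaction as drawn, `[H]/N=[CH:7]\C[O:1][C:8]#C>>[H]/N=[C:7]1/C[O:1]1.C#[CH:8]`, the list of the bonds that change, and the level and medium of the calculation. It saw no number of that calculation: no energy, no length, no bond order.

We read the drawing ourselves. The reactant `[H]/N=[CH:7]\C[O:1][C:8]#C` has an imine carbon, C7, which carries the hydrogen H7 and a methylene group. That methylene group is bonded to the ether oxygen O1, and O1 is bonded to C8, one carbon of a terminal alkyne. On the product side we find two molecules, `[H]/N=[C:7]1/C[O:1]1` and `C#[CH:8]`. Four bonds differ between the two sides. C8-H7 forms and C7-O1 forms. C7-H7 breaks and O1-C8 breaks. The new C7-O1 bond closes a three-membered ring of C7, the methylene carbon and O1, with the imine nitrogen outside that ring. The four reacting atoms H7, C7, O1 and C8 make up a ring of four atoms at the transition state.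

Now the forecast. The forecaster reasoned that the hydrogen on the imine carbon is neither acidic nor hydridic in any helpful way. It reasoned that this hydrogen would have to reach a linear alkyne carbon that should resist bending. The forecaster argued that the oxygen gives up a bond in which its lone pair was shared with the triple bond, and that it would get in exchange a bond inside a small ring made costlier by the exocyclic double bond. The forecaster concluded that the products should lie above the reactant in energy and that the step should be a difficult one. The forecaster inferred that the transition state should look like the products. It expected the breaking bond from oxygen to the alkyne carbon to be stretched beyond a normal single bond, and it expected the ring-closing bond to be close to its final length.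

We turn to the geometry at the saddle point. The calculation gives C8-H7 at 1.12 Å and C7-O1 at 2.50 Å and C7-H7 at 1.76 Å and O1-C8 at 1.90 Å at the transition state. To say how much bonding these distances carry we need a convention: bond orders are Wiberg bond orders in the IAO basis and charges are IAO charges, at B3LYP-D3(BJ)/def2-SVP on the data set's geometries. On the hydrogen and its two carbons the calculation gives a C8-H7 bond order of 0.78 at the transition state and a C7-H7 bond order of 0.15. On the oxygen and its two carbons it gives an O1-C8 bond order of 0.38 and a C7-O1 bond order of 0.21. As shares of the whole change for the hydrogen pair: C8-H7 has made 83% of its change in bond order, and C7-H7 has made 84% of its change in bond order. For the oxygen pair: O1-C8 has made 66% of its change in bond order, and C7-O1 has made 18% of its change in bond order. On the two bonds at O1: at the transition state, C7-O1 is less advanced than O1-C8. Over the set of four, the four forming and breaking bonds have made 63% of their change in bond order on average at the transition state.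

How high does all this stand? A word on the convention of the energies: barriers are counted from the reactant as the data set optimised it on its own; unless something else is named they are given in electronic energy, in the gas phase, at B3LYP-D3/TZVP. Bond orders and charges are ours, at B3LYP-D3(BJ)/def2-SVP on the geometries of the RGD1 data set; the energies are that set's own, at B3LYP-D3/TZVP; the set assigned the saddle point to this reaction with a trained classifier, and it reports no path followed from it at a DFT level. For the forward step the calculation gives a 73.2 kcal/mol barrier in electronic energy at B3LYP-D3/TZVP in the gas phase (above the reactant as the data set optimised it on its own). Between the two sides it gives a reaction energy of 20.0 kcal/mol in electronic energy at B3LYP-D3/TZVP in the gas phase (between the molecules of the two sides, each as the data set optimised it on its own). For the way back it gives a reverse barrier in electronic energy at B3LYP-D3/TZVP in the gas phase (above the separate products, each as the data set optimised it on its own) that comes to 53.3 kcal/mol.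

That leaves the verdicts, item by item. On the barrier: the blind forecast of 60.0 kcal/mol for the barrier in electronic energy at B3LYP-D3/TZVP in the gas phase (above the reactant as the data set optimised it on its own) lies 13.2 kcal/mol under the calculated value. On the position of the transition state: the blind forecast that the transition state would be late holds: the transition state is late. On the breaking bond at oxygen: the blind forecast of 1.95 Å for O1-C8 at the transition state is 0.05 Å longer than the calculated value and counts as a hit. On the ring-closing bond: the forecast of 1.85 Å for C7-O1 is 0.65 Å shorter than the calculated value.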